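`Clc1ccccc1/[CH:5]=[CH:1]/[CH2:7][O:6][C:9]#[N:3]`

You start with the ring of reacting atoms: at the saddle point of this step it has six members, N3, C9, O6, C7, C1 and C5, and every bond that changes lies on that ring. Here is the reaction as drawn, with those labels on the atoms: `Clc1ccccc1/[CH:5]=[CH:1]/[CH2:7][O:6][C:9]#[N:3]>>Clc1ccccc1[C@H:5]([N:3]=[C:9]=[O:6])[CH:1]=[CH2:7]`. The step drawn here, read from left to right, is a [3,3]-sigmatropic rearrangement of an allylic cyanate or thiocyanate to an isocyanate or isothiocyanate.

What do you have on the left? The reactant is `[N:3]#[C:9][O:6][CH2:7]/[CH:1]=[CH:5]/c1ccccc1Cl`. Read it along the chain. N3 is triply bonded to C9, and that cyano group hangs on O6. O6 is bonded to C7, a methylene carbon. C7 is bonded to C1, and C1 is double-bonded to C5, so the three carbons C7, C1 and C5 make up the allyl unit. The double bond C1-C5 is drawn trans.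

And on the right? The product is `[CH2:7]=[CH:1][C@@H:5]([N:3]=[C:9]=[O:6])c1ccccc1Cl`. Now the nitrogen N3 sits on C5, and N3, C9 and O6 make up an isocyanate group. The three carbons are still in a row, but the double bond now lies between C1 and C7, at the far end of the chain, which finishes in a methylene end.

Which bonds have to change to get from one to the other? One bond forms and one breaks. N3-C5 forms, joining the two ends of the ring of reacting atoms. O6-C7 breaks, and that releases the oxygen from the allyl unit. The other four bonds on the ring change their order. C9-O6 rises to a double bond, and C7-C1 rises to a double bond. N3-C9 drops from a triple to a double bond, and C1-C5 drops to a single bond.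

What does this step carry at the reacting atoms? C7 bears two hydrogens and C1 bears one, and neither has any other group. C5 bears one hydrogen and an aryl ring, and that ring has a chlorine on the carbon next to the one bonded to C5. In the product C5 holds four different groups, the hydrogen, the chlorinated aryl ring, N3 and C1, and it is drawn as a single stereocentre.

At B3LYP-D3(BJ)/def2-SVP in the gas phase: electronic energies, counted from the minimum at the reactant end of the path; a bond's progress is the share made of its change in Wiberg bond order between the path's two ends. This step's barrier is 13.2 kcal/mol and its reaction energy -26.7 kcal/mol. The saddle point in numbers: N3-C5 2.51 Å (bond order 0.15) and O6-C7 2.08 Å (bond order 0.31). The 162 steps of its class, computed alike, have a median of 38% for how far the two forming and breaking bonds have come at the saddle point, and eight of ten lie between 34% and 41%; here it is 39% on the mean: this step lies inside that span. Of these steps the half with a reaction energy of -29.8 kcal/mol or under has its saddle points at a median of 36%, the other half at 40%: in this class the bonds have come less far at the saddle points of the more downhill steps; this step is of the less downhill half. Beside two other classes computed alike, from the most downhill on, each with its median reaction energy and the median of how far the bonds have come at its saddle points: 222 steps of the kind a diimide reduction of an alkene: -71.4 kcal/mol, 21%; this step's own class, 162 steps: -29.8 kcal/mol, 38%; 333 steps of the kind a cheletropic loss of carbon monoxide from a cyclic ketone to a diene: +28.4 kcal/mol, 58%.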